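`[Rh+2:1]<-1<-2<-3<-4(<-[c]5(C)[c]1(C)[c]4(C)[c-]2(C)[c]53C)(<-[n:6]1c(cccc1)-c1nc2cc(F)ccc2c([OH:7])[cH:4]1)[O:2]C(C)=[O:5]`

Rh1 keeps its hold on N6 of the pyridine ring and on O2 on both sides of the step, and the fluorine and the hydroxyl group on the quinoline stay where they are. The step reads:

`[Rh+2:1]<-1<-2<-3<-4(<-[c]5(C)[c]1(C)[c]4(C)[c-]2(C)[c]53C)(<-[n:6]1c(cccc1)-c1nc2cc(F)ccc2c([OH:7])[cH:4]1)[O:2]C(C)=[O:5]>>[Rh+2:1]<-1<-2<-3<-45(<-[n:6]6ccccc6-c6[c:4]5c(c5c(cc(F)cc5)n6)[OH:7])(<-[O:2]=C([OH:5])C)<-[c-]5(C)[c]1(C)[c]2([c]4(C)[c]35C)C`

What happens here is a carbon-hydrogen cleavage at rhodium in which a bound carboxylate takes the hydrogen. In the drawing Rh1-C4 and H4-O5 form while C4-H4 breaks. Energies and structures were taken from the neural network potential OrbMol v2. The ligands on Rh1 at the start include pentamethylcyclopentadienyl and acetate, and at the start C4 is within reach of Rh1, a contact that is not drawn. O5 hangs free on the acetate. The complex is a singly charged cation, taken without a counterion. Opening the carboxylate chelate comes before this step and is not in the barrier.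

A blind forecast, given the kind of step, the drawing and a short note on the start but no number, began from the contact at C4: the forecaster reasoned that much of the cost of bringing that carbon to the metal had already been paid, and looked for a modest barrier. It judged that the electron-rich cyclopentadienyl ring made rhodium less electrophilic, that the positive charge compensated, and that the pyridine tether held C4 where a five-membered metallacycle could form with little strain. The hydroxyl group struck it as a donor into C4, while the distant fluorine seemed to matter little. It took O5 for a strong internal base and pictured a compact, fairly central saddle, with the proton shared between C4 and O5 and the carbon already near its final distance from Rh1. For the product it set a strong rhodium-aryl bond and the chelate against the lost bond to anionic acetate, let the new oxygen-hydrogen bond offset the carbon-hydrogen loss, and concluded that the step ran mildly downhill.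

OrbMol v2 imitates ωB97M-V/def2-TZVPD; a small network taught at this level on like steps corrected its electronic energies. Zero-point energy is not part of the electronic energies, and a hydrogen moves in this step. Barriers count from the starting minimum, as gas-phase electronic energy. The calculation finds a barrier that comes to 19.3 kcal/mol. A single initial conformer stands behind the barrier. For the barrier the guess was 10.0 kcal/mol, 9.3 kcal/mol too low. The end lies 6.9 kcal/mol above the start, leaving a return barrier of 12.4 kcal/mol. For the end minus the start the forecast was -3.0 kcal/mol, 9.9 kcal/mol too low.

Rh1-C4 runs from 2.35 Å before the step to 2.18 Å in the transition state and to 2.05 Å after the step. The guess of 2.18 Å for Rh1-C4 in the transition state met the computed value. C4-H4 is 1.08 Å before the step and 1.31 Å at the saddle, and H4-O5 runs from 1.32 Å at the saddle to 0.99 Å after the step. On C4-H4 in the transition state the forecaster named 1.37 Å, which is 0.06 Å too long. At the saddle point the angle C4-H4-O5 comes to 175°, and at the saddle point the angle O2-Rh1-C4 comes to 98°. The new ring at Rh1 has five members, namely Rh1, N6, two carbons and C4, and the angle N6-Rh1-C4 moves from 77° at the saddle to 78° after the step. O2 ends as the carbonyl oxygen of acetic acid, and Rh1-O2 is 2.08 Å before the step, 2.10 Å at the transition state and 2.17 Å after the step. The hydroxyl group stands beside C4, and the contact H7···O5 runs from 1.6 Å through 2.8 Å at the transition state to 3.5 Å. The remaining steps of the cycle were left out.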